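`N#Cc1ccc(-c2cc[c:5](-[c:6]3[n:2][o:8][c:4](=O)[o:1]3)o2)cc1`

Start with what sits around the ring. The furan carbon C5 carries the ring carbon C6, and C6 is also bonded to N2 and O1. N2 is bonded to O8, and both O8 and O1 sit on the carbonyl carbon C4. The far side of the furan carries a phenyl ring with a cyano group.

The step as drawn is `N#Cc1ccc(-c2cc[c:5](-[c:6]3[n:2][o:8][c:4](=O)[o:1]3)o2)cc1>>N#Cc1ccc(-c2cc[c:5]([N:2]=[C:6]=[O:1])o2)cc1.O=[C:4]=[O:8]`.

As drawn, from left to right, this step is a loss of carbon dioxide from a dioxazolone to an isocyanate (the Lossen type).

As drawn, C5-N2 forms, and C5-C6, N2-O8 and C4-O1 break. Carbon dioxide leaves, built from C4, O8 and the carbonyl oxygen, and C6 stays on as the centre of the isocyanate.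

The forecaster reasoned that the weak nitrogen-oxygen bond would let the ring fall apart at low cost. It reasoned that the electron-rich furyl group should migrate somewhat more easily than a plain phenyl. The remote cyano group was thought to temper that help only slightly. The forecaster expected this good migrating group to lower the barrier a little. For the overall energy, the forecaster expected a strongly exothermic step. It reasoned that strong double bonds in carbon dioxide and the isocyanate should replace weak single bonds.

Now for the numbers: the level is ωB97M-V/def2-TZVP//B3LYP-D3(BJ)/def2-SVP in the gas phase, the energies are given in electronic energy and a barrier is counted from the reactant at its lowest located minimum, unless something else is named.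

The calculation finds a barrier of 43.6 kcal/mol in electronic energy above the reactant at its lowest located minimum at ωB97M-V/def2-TZVP//B3LYP-D3(BJ)/def2-SVP in the gas phase. The blind forecast of 28.0 kcal/mol for the barrier in electronic energy above the reactant at its lowest located minimum at ωB97M-V/def2-TZVP//B3LYP-D3(BJ)/def2-SVP in the gas phase turned out 15.6 kcal/mol too low.

That figure is for a motionless molecule. Zero-point energy is the vibrational energy a molecule still holds in its lowest state. Adding that term brings a barrier of 40.7 kcal/mol in electronic energy with zero-point energy above the reactant at its lowest located minimum at ωB97M-V/def2-TZVP//B3LYP-D3(BJ)/def2-SVP in the gas phase. Enthalpy gives a barrier of 41.3 kcal/mol in enthalpy above the reactant at its lowest located minimum at ωB97M-V/def2-TZVP//B3LYP-D3(BJ)/def2-SVP in the gas phase. Free energy gives a barrier of 39.7 kcal/mol in free energy (harmonic, 1 atm) above the reactant at its lowest located minimum at ωB97M-V/def2-TZVP//B3LYP-D3(BJ)/def2-SVP in the gas phase. Treating the low modes separately gives a barrier of 39.9 kcal/mol in free energy (low modes after Grimme, 1 atm) above the reactant at its lowest located minimum at ωB97M-V/def2-TZVP//B3LYP-D3(BJ)/def2-SVP in the gas phase. A change of standard state gives a barrier of 39.7 kcal/mol in free energy (harmonic, 1 M) above the reactant at its lowest located minimum at ωB97M-V/def2-TZVP//B3LYP-D3(BJ)/def2-SVP in the gas phase, and with the low modes treated separately a barrier of 39.9 kcal/mol in free energy (low modes after Grimme, 1 M) above the reactant at its lowest located minimum at ωB97M-V/def2-TZVP//B3LYP-D3(BJ)/def2-SVP in the gas phase.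

The count can also begin somewhere else. Starting from the minimum at the reactant end of the path, the calculation has a barrier of 42.9 kcal/mol in electronic energy above the minimum at the reactant end of the path at ωB97M-V/def2-TZVP//B3LYP-D3(BJ)/def2-SVP in the gas phase.

Last comes where the step leads. The path ends with a reaction energy that comes to -44.1 kcal/mol in electronic energy between the minima at the two ends of the path at ωB97M-V/def2-TZVP//B3LYP-D3(BJ)/def2-SVP in the gas phase. The geometry method alone has a reaction energy that comes to -48.9 kcal/mol in electronic energy between the minima at the two ends of the path at B3LYP-D3(BJ)/def2-SVP in the gas phase. The separated products show a reaction energy that comes to -40.7 kcal/mol in electronic energy between the separate, relaxed molecules of the two sides at ωB97M-V/def2-TZVP//B3LYP-D3(BJ)/def2-SVP in the gas phase. The blind forecast of -55.0 kcal/mol for the reaction energy in electronic energy between the separate, relaxed molecules of the two sides at ωB97M-V/def2-TZVP//B3LYP-D3(BJ)/def2-SVP in the gas phase turned out 14.3 kcal/mol too low.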